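In the reaction `COC(=O)[c:7]1nc[cH:6][n:5][n:8]1.COC[C:4]#[CH:2]>>COC[c:4]1[cH:6]cn[c:7](C(=O)OC)[cH:2]1.[N:5]#[N:8]`, a methyl ester group sits on C7 of the six-membered ring of the left-hand molecule, and a methoxymethyl group sits on C4 of the alkyne, whose other end, C2, bears a hydrogen atom. As drawn, from left to right, this step is a Diels-Alder reaction of a triazine or pyridazine with an alkyne in which dinitrogen leaves in the same kinetic step. From the saddle point the path followed at this level leads down to the aromatic ring and dinitrogen and passes the bicyclic adduct's geometry without stopping at a minimum. The left-hand reactant `COC(=O)[c:7]1nc[cH:6][n:5][n:8]1` is a triazine: its ring holds three nitrogen atoms and three carbon atoms. N5 and N8 are neighbours in that ring, with N8 bonded to C7 and N5 bonded to C6. The other ring neighbour of C7 is the unlabelled nitrogen atom. C6 bears a hydrogen atom, and its other ring neighbour is the unlabelled ring carbon. The second reactant `[CH:2]#[C:4]COC` is a methyl ether whose methylene carbon is attached to C4 of the triple bond between C4 and C2. On the product side stand the pyridine `COC[c:4]1[cH:6]cn[c:7](C(=O)OC)[cH:2]1` and dinitrogen `[N:5]#[N:8]`, the latter made up of N5 and N8 joined by a triple bond. Two carbon-carbon bonds are new, C7-C2 and C6-C4, and two carbon-nitrogen bonds are gone, C7-N8 and N5-C6. Four atoms of the pyridine ring come from the triazine and two from the alkyne. Its ring runs from C7 to C2, on to C4 and C6, then through the unlabelled carbon and the unlabelled nitrogen back to C7. The comparison is of electronic energies in the gas phase; by reaction energy is meant the difference between the separate, relaxed molecules of the two sides; one set of geometries, optimised at B3LYP-D3(BJ)/def2-SVP, serves both levels. This step's reaction energy reads -106.9 kcal/mol at B3LYP-D3(BJ)/def2-SVP and -108.2 kcal/mol at ωB97M-V/def2-TZVP: a shift of -1.3 kcal/mol. Among the 156 steps counted for this class, the shift has its median at -2.1 kcal/mol; -3.2 kcal/mol to -1.1 kcal/mol holds eight of ten; among those counted, this step lies inside that span. With a further step of this class in hand, take 2.1 kcal/mol off its reaction energy at B3LYP-D3(BJ)/def2-SVP to estimate the one at ωB97M-V/def2-TZVP; the margin is 1.1 kcal/mol (how far the span above reaches from its median); it is the shift's spread that the margin measures: how near either level comes to the true value is another matter. For this step the rule yields -106.9 kcal/mol less 2.1 kcal/mol, that is -109.0 kcal/mol; the calculation at ωB97M-V/def2-TZVP has -108.2 kcal/mol; 0.8 kcal/mol apart, inside the margin.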